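`C[C:8]1(C)[C:4](=O)[O:5][C@H:1]1c1ccccc1Cl`

The bonds to settle are C8-C1, O5-C4, C8-C4 and C1-O5, and all four belong to one drawn step: `C[C:8]1(C)[C:4](=O)[O:5][C@H:1]1c1ccccc1Cl>>C[C:8](C)=[C:4]=O.Clc1ccccc1[CH:1]=[O:5]`. The step drawn here, read from left to right, is a [2+2] cycloreversion of a beta-lactone to a ketene and a carbonyl compound.

The reactant `C[C:8]1(C)[C:4](=O)[O:5][C@H:1]1c1ccccc1Cl` is built on a four-membered ring of three carbons and one oxygen. Going round it, C1 is joined to O5, O5 to C4, C4 to C8, and C8 back to C1. Each of these atoms carries something different. C1 bears one hydrogen and a phenyl ring with a chlorine on the ring carbon neighbouring the point of attachment, and it is a stereocentre, drawn with one defined configuration. O5 is the ring oxygen and carries nothing beyond its two ring bonds. C4 is a carbonyl carbon, with an unlabelled oxygen doubly bonded to it outside the ring. C8 is a quaternary carbon bearing two methyl groups.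

Two bonds break, C8-C1 and O5-C4. They lie on opposite sides of the ring, so the ring comes apart into two fragments, one holding C8 and C4, the other holding C1 and O5. C8-C4 rises to a double bond, which gives the ketene `C[C:8](C)=[C:4]=O`: C4 now has a double bond on each side, one to C8 and one to its oxygen, and C8 bears the two methyl groups. C1-O5 rises to a double bond, which gives the aldehyde `[O:5]=[CH:1]c1ccccc1Cl`: C1 bears its hydrogen and the chlorine-carrying phenyl ring, and the stereocentre is gone. The methyl groups and the chlorine-carrying ring keep all their own bonds.

In this class one molecule passes through the saddle point; level, geometries and harmonic frequencies: B3LYP-D3(BJ)/def2-SVP, gas phase; both barriers count from the reactant at its lowest located minimum. Zero-point energy is what a molecule's vibrations keep at absolute zero; a barrier takes in its change from starting point to saddle point. A correction of -3.1 kcal/mol leads from 53.4 kcal/mol in electronic energy to 50.3 kcal/mol with zero-point energy. Over 166 counted reactions of the class: a median of -3.0 kcal/mol, -3.5 kcal/mol to -2.6 kcal/mol for four in five. A margin of 0.5 kcal/mol around the electronic barrier less 3.0 kcal/mol took in at least four in five of these reactions: keep it for a further reaction. For this reaction the median correction gives 50.4 kcal/mol, the computed barrier 50.3 kcal/mol: a gap of 0.1 kcal/mol, inside the margin.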